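`C[Si:4](C)(C)[N:3]1CC[C@@H](C(=O)C(F)(F)F)[C:7]1=[O:5]`

Look first at what hangs on the ring. The ring nitrogen N3 carries a trimethylsilyl group through Si4, and right next to N3 stands the ring carbonyl carbon C7 with its oxygen O5. The carbon on the other side of C7 bears a trifluoroacetyl group, and two methylene carbons close the ring back to N3. N3 and O5 are both bonded to C7.

Drawn out, the step runs `C[Si:4](C)(C)[N:3]1CC[C@@H](C(=O)C(F)(F)F)[C:7]1=[O:5]>>C[Si:4](C)(C)[O:5][C:7]1=[N:3]CC[C@H]1C(=O)C(F)(F)F`. As drawn, from left to right, this step is a 1,3-shift of a silyl group from nitrogen to oxygen. Si4-O5 forms and Si4-N3 breaks. N3-C7 rises to a double bond and C7-O5 drops to a single bond, and the trifluoroacetyl group stays on its carbon.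

The forecaster reasoned that silicon could expand its coordination and that the shift should run in one stage through a single transition state. The forecaster argued that oxygen would reach silicon first and that nitrogen would leave only then, so Si4-O5 should change before Si4-N3. The transition state should be central, with Si4-O5 partly made and Si4-N3 partly broken at the same moment. The forecaster thought the partial loss of amide conjugation would help set the barrier, and it judged that the trifluoroacetyl group would add a little to that barrier.

Now the path itself. Barriers are counted from the minimum at the reactant end of the path; unless something else is named they are given in electronic energy, in the gas phase, at B3LYP-D3(BJ)/def2-SVP. By bond order is meant the Wiberg bond order in the IAO basis.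

Start with silicon and its two neighbours O5 and N3. 1% into the stretch of the path in which the bonds change, the electronic energy at B3LYP-D3(BJ)/def2-SVP in the gas phase stands at 11.7 kcal/mol above the minimum at the reactant end of the path; Si4-O5 is 2.67 Å long (bond order 0.05), Si4-N3 is 1.86 Å long (0.71).

How high is the climb? The climb comes out as a barrier in electronic energy above the minimum at the reactant end of the path at ωB97M-V/def2-TZVP//B3LYP-D3(BJ)/def2-SVP in the gas phase that comes to 25.9 kcal/mol. Beside it stands a barrier in electronic energy above the minimum at the reactant end of the path at B3LYP-D3(BJ)/def2-SVP in the gas phase that comes to 29.2 kcal/mol. The blind forecast of 28.0 kcal/mol for the barrier in electronic energy above the minimum at the reactant end of the path at B3LYP-D3(BJ)/def2-SVP in the gas phase lies 1.2 kcal/mol under the calculated value and counts as a hit.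

Where does the transition state lie? The transition state comes at 46% of the stretch of the path in which the bonds change. The blind forecast that the transition state would be central holds: judged by how far the bond changes have come at the transition state, 50% on average (under 40% early, over 60% late), the transition state is central; the per cent of the stretch says where it lies on the way, which is another measure.

How do Si4-O5 and Si4-N3 compare along the stretch? Si4-O5 reaches half of its change at 43% of the stretch of the path in which the bonds change, and Si4-N3 reaches half of its change at 49% of that stretch. The blind forecast that Si4-O5 would change before Si4-N3 along the path has the numbers leaning its way: they put Si4-O5 ahead, though not by enough on every measure for a firm call.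

As for the shape of the path, the forecast that the path would run in one stage holds: the path has a single stage.

Look once more at Si4, O5 and N3. 50% into the stretch of the path in which the bonds change, the electronic energy at B3LYP-D3(BJ)/def2-SVP in the gas phase stands at 29.0 kcal/mol above the minimum at the reactant end of the path; Si4-O5 is 2.01 Å long (bond order 0.41), Si4-N3 is 2.15 Å long (0.38). The point at 50% of that stretch is not the path's end: its energy stands 22.7 kcal/mol above the minimum at the product end of the path. The calculation gives a reaction energy of 6.3 kcal/mol in electronic energy between the minima at the two ends of the path at B3LYP-D3(BJ)/def2-SVP in the gas phase.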